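I look at the groups on the reacting atoms. Partner A is `C=C[N:6]=[N+:2]=[N-:1]`, which bears N1, N2 and N6, and partner B is `[CH:9]#[C:3]c1c(F)c(F)c(F)c(F)c1F`, which bears C3 and C9. N6 carries a vinyl group and stands at one end of the azide chain. N1 stands at the other end and carries no group. N2 lies between them. C3 carries a pentafluorophenyl ring. C9 carries a hydrogen. The whole step, as drawn: `C=C[N:6]=[N+:2]=[N-:1].Fc1c(F)c(F)c([C:3]#[CH:9])c(F)c1F>>C=C[n:6]1[n:2][n:1][c:3](-c2c(F)c(F)c(F)c(F)c2F)[cH:9]1`. The step drawn here, read from left to right, is a 1,3-dipolar cycloaddition of an azide to an alkyne.

Now I count the changes. Two bonds form: N6-C9 and N1-C3. The drawing marks none as breaking. The product holds a ring of five atoms, three nitrogens and two carbons. The vinyl group stays on N6, and the fluorinated ring stays on C3.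

Here comes what one would expect from the structures alone. The forecaster reasoned that the fluorinated ring would make C9 the more electrophilic end of the alkyne. It reasoned that C9 would also be the open end. The forecaster thought that the fluorines beside C3 would impede approach to that carbon. The forecaster concluded that N6-C9 would be further along than N1-C3 at the transition state. It guessed a length for each of the two bonds, with N6-C9 the shorter. The forecaster argued that the fluorinated ring and the vinyl group would narrow the frontier gap. It expected a barrier beneath that of an unactivated pair, and it guessed a value for it.

I go to the transition state and settle the geometry. The optimised structure has lengths of 2.11 Å for N6-C9 and 2.26 Å for N1-C3 at the transition state. The forecast of 2.15 Å for N6-C9 was 0.04 Å too long, which counts as a hit. The forecast of 2.30 Å for N1-C3 was 0.04 Å too long, which counts as a hit. The ring in the product has N6-C9 at 1.36 Å at the product end of the path and N1-C3 at 1.37 Å.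

How far has each bond come? Charges are IAO charges and bond orders are Wiberg bond orders in the IAO basis, at B3LYP-D3(BJ)/def2-SVP. N6-C9 stands at 25% of its change in bond order at the transition state, and N1-C3 stands at 20% of its change in bond order. The blind forecast that N6-C9 would be further along than N1-C3 at the transition state does not hold: N6-C9 and N1-C3 are about equally far along at the transition state.

Where does this point lie on the path? The saddle point is early: the two forming bonds have made 23% of their change in bond order on average at the transition state. How many stages are there? The path runs in one stage.

Which partner gives electrons? Partner A has given up 0.03 e of charge at the transition state, and partner B has taken up 0.03 e of charge at the transition state.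

Now the height of the climb. The setting, unless another is named: enthalpy, ωB97M-V/def2-TZVP//B3LYP-D3(BJ)/def2-SVP, the gas phase, with a barrier measured from the complex of the two partners. The calculation gives a barrier that comes to 23.2 kcal/mol above the complex of the two partners, in enthalpy at ωB97M-V/def2-TZVP//B3LYP-D3(BJ)/def2-SVP in the gas phase. The blind forecast of 18.0 kcal/mol for the barrier in enthalpy above the complex of the two partners at ωB97M-V/def2-TZVP//B3LYP-D3(BJ)/def2-SVP in the gas phase was 5.2 kcal/mol too low.

What does it cost to bend each partner into shape? The electronic distortion energy of partner B at B3LYP-D3(BJ)/def2-SVP in the gas phase, 8.5 kcal/mol, is smaller than that of partner A, 17.6 kcal/mol. I want the whole balance in one line. The 17.6 kcal/mol of electronic energy to distort partner A, the 8.5 kcal/mol of electronic energy to distort partner B and the electronic interaction energy of -11.5 kcal/mol between them add up to the barrier of 14.6 kcal/mol in electronic energy above the separated molecules at B3LYP-D3(BJ)/def2-SVP in the gas phase.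

One question remains: where does the step end? It ends with a -65.9 kcal/mol reaction energy between the minima at the two ends of the path, in enthalpy at ωB97M-V/def2-TZVP//B3LYP-D3(BJ)/def2-SVP in the gas phase.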